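Start with what is drawn in `C/[C:3](=[CH:1]/[C:4](=[O:5])C(F)(F)F)[O:2][C:6](=O)C1CC1`. The chain of interest runs C3, C1, C4. C3 carries a methyl group and the oxygen O2, and a double bond joins it to C1, which bears one hydrogen. C4, on the other side of C1, carries the trifluoromethyl group and a double bond to O5, which makes it a ketone carbon. O2 carries C6, the carbonyl carbon of a cyclopropanecarbonyl group. C6 keeps its own carbonyl oxygen and its cyclopropyl group on both sides of the arrow.

The step drawn here, read from left to right, is a 1,5-shift of an acyl group between the two oxygens of an enol ester of a 1,3-dicarbonyl compound.

In `C[C:3](=[O:2])/[CH:1]=[C:4](\[O:5][C:6](=O)C1CC1)C(F)(F)F` the same acyl group sits on O5. C4 now has the trifluoromethyl group, O5 and a double bond to C1. C3 has the methyl group and a double bond to O2. That end of the chain is now an acetyl group. Two bonds carry the move of the acyl group: O5-C6 forms and O2-C6 breaks. Along the chain, C3-O2 rises to a double bond, C4-C1 rises to a double bond, O5-C4 drops to a single bond and C1-C3 drops to a single bond.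

The drawing gives the bonds and leaves open how they change. What would a chemist with only the drawing say? The forecaster reasoned that O5 would attack C6 as a nucleophile and that O2 would then leave. The forecaster thought the trifluoromethyl group on C4 would drain electron density from O5 and leave it a weak nucleophile. The forecaster concluded that O5 would have to come close to C6 before O2 could go. It expected O5-C6 to change ahead of O2-C6 along the path. It expected a late transition state, since the poor nucleophile would have to come close first. It expected the path to show two recognizable phases, an approach phase and an expulsion phase. It judged acyl shifts of this kind in neutral systems to be fairly demanding, and it expected the electron-poor oxygen to raise the cost.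

Now the path itself, walked from the reactant end. Energies are given in electronic energy at B3LYP-D3(BJ)/def2-SVP in the gas phase, unless something else is named, and a barrier is counted from the minimum at the reactant end of the path. For the bonds, the bond orders are of Wiberg's kind, in the IAO basis. The two bonds on C6 are the ones to watch. The top of the climb is the place to stop.

Where does the transition state lie? The transition state lies at 51% of the stretch of the path in which the bonds change. The atom to look at there is C6, with its two bonds to O5 and O2: 51% into the stretch of the path in which the bonds change, the electronic energy at B3LYP-D3(BJ)/def2-SVP in the gas phase stands at 14.7 kcal/mol above the minimum at the reactant end of the path; O5-C6 is 1.78 Å long (bond order 0.43), O2-C6 is 1.79 Å long (0.43).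

How high is that top? The climb comes out as a barrier of 14.7 kcal/mol in electronic energy above the minimum at the reactant end of the path at B3LYP-D3(BJ)/def2-SVP in the gas phase. Beside it stands a barrier of 16.9 kcal/mol in electronic energy above the minimum at the reactant end of the path at ωB97M-V/def2-TZVP//B3LYP-D3(BJ)/def2-SVP in the gas phase. The blind forecast of 27.0 kcal/mol for the barrier in electronic energy above the minimum at the reactant end of the path at B3LYP-D3(BJ)/def2-SVP in the gas phase came out 12.3 kcal/mol too high. As for the place of the top on the path, the blind forecast that the transition state would be late does not hold: judged by how far the bond changes have come, the transition state is central.

Do the two bonds on C6 change together or one after the other? O5-C6 is half changed at 54% of the stretch of the path in which the bonds change, and O2-C6 is half changed at 48% of that stretch. The blind forecast that O5-C6 would change before O2-C6 along the path has the numbers leaning against it: they put O2-C6 ahead, though not by enough on every measure for a firm call. For the shape of the whole stretch, the forecast that the path would run in two stages does not hold: along the path the bonds change in one stage.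

The next place to look is near the other edge of the stretch, with the same two bonds on C6 in view. 99% into the stretch of the path in which the bonds change, the electronic energy at B3LYP-D3(BJ)/def2-SVP in the gas phase stands at 3.7 kcal/mol above the minimum at the reactant end of the path; O5-C6 is 1.43 Å long (bond order 0.87), O2-C6 is 2.40 Å long (0.05).

At 99% of that stretch the path is not yet at its end: the energy there lies 3.4 kcal/mol above the minimum at the product end of the path. The step carries a 0.3 kcal/mol reaction energy in electronic energy between the minima at the two ends of the path at B3LYP-D3(BJ)/def2-SVP in the gas phase.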